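I begin with what the forecaster could see. It had the drawn structures, the list of bonds that change, and the question. It had no number from any calculation.

The starting molecule is `C[C@@H](O)CNC=O`, with labels `C[C@@H:9]([OH:6])[CH2:8][NH:1][CH:5]=O`. Three fragments come out of it: `C[CH:9]=[O:6]`, `[CH2:8]=[NH:1]` and `[CH2:5]=O`. I trace the ring. H6 sits on O6. O6 is bonded to C9, C9 to C8, C8 to N1, N1 to C5. If H6 reaches across to C5, six atoms close a ring. I go through the changes as drawn. C5-H6 forms. O6-H6 breaks. C9-C8 breaks. N1-C5 breaks. I commit to that map and move on.

Now the forecast. The forecaster reasoned that H6 would have to travel like a hydride from oxygen to the formyl carbon. It thought an alcohol hydrogen should be a poor donor of that kind. It reasoned that the amide carbon would be a reluctant acceptor, and that the amide's own stabilisation would have to be given up as N1-C5 stretches. The forecaster concluded that the climb should be high. The forecaster also argued that the step would be strongly endothermic and would need three strong sigma bonds to break. It inferred that the transition state should look like the products, that is, late. The forecaster pictured N1-C5 as already well stretched there, and it expected O6-H6 to be clearly elongated with H6 on its way to C5.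

What does the saddle point look like? The calculation gives lengths of 1.28 Å for C5-H6 and 1.40 Å for O6-H6 and 2.44 Å for C9-C8 and 1.47 Å for N1-C5 at the transition state. For reference, I note an O6-H6 distance of 0.97 Å at the reactant end of the path and an N1-C5 distance of 1.35 Å.

How far has each bond gone? A convention comes in here: charges are IAO charges and bond orders are Wiberg bond orders in the IAO basis, at B3LYP-D3(BJ)/def2-SVP. By that measure, C9-C8 stands at 75% of its change in bond order at the transition state, and N1-C5 stands at 30% of its change in bond order. For the hydrogen transfer, O6-H6 stands at 64% of its change in bond order, and C5-H6 stands at 56% of its change in bond order. Over the whole set, on average the four forming and breaking bonds stand at 57% of their change in bond order. On the sequence, along the path N1-C5 lags behind C9-C8. I also note that the path runs in one stage.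

Next the energy. One statement covers it: what follows is electronic energy at ωB97M-V/def2-TZVP on geometries from B3LYP-D3(BJ)/def2-SVP in the gas phase wherever nothing else is named, with each barrier counted from the minimum at the reactant end of the path. The calculation gives a 92.2 kcal/mol barrier in electronic energy above the minimum at the reactant end of the path at ωB97M-V/def2-TZVP//B3LYP-D3(BJ)/def2-SVP in the gas phase. Across the step it gives a reaction energy of 53.6 kcal/mol in electronic energy between the minima at the two ends of the path at ωB97M-V/def2-TZVP//B3LYP-D3(BJ)/def2-SVP in the gas phase.

Now I go guess by guess. On the height: the blind forecast of 58.0 kcal/mol for the barrier in electronic energy above the minimum at the reactant end of the path at ωB97M-V/def2-TZVP//B3LYP-D3(BJ)/def2-SVP in the gas phase came out 34.2 kcal/mol too low. On where the saddle point lies: the blind forecast that the transition state would be late does not hold: the transition state is central. On the hydroxyl bond: the blind forecast of 1.30 Å for O6-H6 at the transition state came out 0.10 Å too short, which counts as a hit. On the amide bond: the forecast of 1.95 Å for N1-C5 came out 0.48 Å too long.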